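What did the forecaster have before it? Only the drawn reactant `COC(OC)[C@:6](C)([CH2:8][CH:9]=[CH2:3])[CH:4]=[CH2:7]`, the drawn product `COC(OC)/[C:6](C)=[CH:4]/[CH2:7][CH2:3][CH:9]=[CH2:8]`, the list of bonds that change and the chair shape of the path asked about. It had no energy, no distance and no bond order from any calculation.

What do the structures say by themselves? C6 is a quaternary carbon. It carries a methyl group, a dimethoxymethyl group, a vinyl arm made of C4 and C7, and an allyl arm made of C8, C9 and C3. On the way to the product C8-C6 breaks and C3-C7 forms. C6-C4 rises to a double bond and C9-C8 rises to a double bond. C3-C9 drops to a single bond and C4-C7 drops to a single bond. The six reacting carbons make up a ring of six atoms at the transition state, and its shape is a chair.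

How high did the forecaster expect the barrier to be? The forecaster reasoned that the methyl group and the acetal group on C6 would stabilise the double bond developing there. It reasoned that the product side, with its trisubstituted alkene, should lie below the reactant side. The barrier was therefore expected to come out somewhat under the one that the forecaster assumed for an unsubstituted hexadiene in a chair.

What lengths did the forecaster expect for the two partial bonds? The forecaster thought that the four groups around C6 would help the departure of C8 and should push the transition state toward the dissociative side. The breaking bond was expected to be fairly long, and the forming bond between the two unsubstituted terminal carbons was expected to be somewhat longer still.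

Where on the path did the forecaster expect the transition state to be? The forecaster judged that the energy released should be small and that both bond changes would be partly made at once. A central position was its guess.

Now to the optimised saddle point, beginning with its geometry. It has a single imaginary frequency of 475i cm-1, and the path runs in one stage. The new bond appears there as C3-C7 at 2.14 Å at the transition state. On this distance, the forecast of 2.20 Å for C3-C7 is 0.06 Å longer than the calculated value and counts as a hit.

What of the bond that is given up? In the calculation it starts as C8-C6 at 1.57 Å at the reactant end of the path. The saddle point has C8-C6 at 2.12 Å at the transition state. The forecast of 2.08 Å for C8-C6 is 0.04 Å shorter than the calculated value and counts as a hit.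

How far have the bonds come at that point? A word on the scale is needed here: bond orders are Wiberg bond orders in the IAO basis and charges are IAO charges, at B3LYP-D3(BJ)/def2-SVP. On that scale C3-C7 has covered 44% of the way to its product bond order at the transition state, and C8-C6 has covered 53% of the way to its product bond order. For the pair, the two forming and breaking bonds have made 49% of their change in bond order on average, and the computed structure has a synchronicity of 0.91 at the transition state. Concerning the place of the saddle point on the path, the blind forecast that the transition state would be central holds: this is a central transition state.

How high is the climb? The convention comes before any energy: unless something else is named, an energy here is an electronic energy at ωB97M-V/def2-TZVP on geometries from B3LYP-D3(BJ)/def2-SVP in the gas phase, and a barrier is counted from the reactant at its lowest located minimum. The two ends of the reaction are separated by a reaction energy of -2.0 kcal/mol in electronic energy between the separate, relaxed molecules of the two sides at ωB97M-V/def2-TZVP//B3LYP-D3(BJ)/def2-SVP in the gas phase. The method of the geometry itself yields a barrier in electronic energy above the reactant at its lowest located minimum at B3LYP-D3(BJ)/def2-SVP in the gas phase that comes to 29.2 kcal/mol. The calculation finds a barrier in electronic energy above the reactant at its lowest located minimum at ωB97M-V/def2-TZVP//B3LYP-D3(BJ)/def2-SVP in the gas phase that comes to 36.2 kcal/mol. Set against this number, the blind forecast of 28.0 kcal/mol for the barrier in electronic energy above the reactant at its lowest located minimum at ωB97M-V/def2-TZVP//B3LYP-D3(BJ)/def2-SVP in the gas phase lies 8.2 kcal/mol under the calculated value.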